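We look for the bonds to be made and broken in `COC[C:7]#[N+:8][N-:3]/[CH:1]=[N:9]/C>>COC[c:7]1[n:9](C)[cH:1][n:3][n:8]1`. C7-N9 is the one new bond, and nothing breaks as drawn. C7 carries the methoxymethyl group, N9 carries a methyl group, and C1 carries a hydrogen. On the left, N8 bears a formal plus charge and N3 a formal minus charge; the product, as drawn, carries no formal charges. Joining C7 to N9 closes a ring of five atoms: C7, N8, N3, C1 and N9. C1-N9 drops to a single bond. N3-C1 rises to a double bond. C7-N8, drawn triple on the left, stands double in the ring. As drawn, from left to right, this step is a ring closure of an N-imidoyl nitrile imine to a 4H-1,2,4-triazole.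

Now we need the saddle point between these two structures. We optimise it, along with the minima on both sides, at B3LYP-D3(BJ)/def2-SVP, and every other level on our board is a single point on those same geometries. Two questions stand open. How high is the barrier to closing C7-N9? And how far does that number differ from one level to the next? The level is B3LYP-D3(BJ)/def2-SVP in the gas phase and the energies are given in electronic energy, unless something else is named; a barrier is counted from the reactant at its lowest located minimum.

We write up the shifts ahead of the barriers themselves, one level at a time. At the top of the column, set against B3LYP-D3(BJ)/def2-SVP, B3LYP/6-31G(d)//B3LYP-D3(BJ)/def2-SVP moves the barrier, counted from the reactant at its lowest located minimum, by 0.0 kcal/mol, which counts as about the same, both in electronic energy in the gas phase. Under that line we put the next level: set against B3LYP-D3(BJ)/def2-SVP, B3LYP-D3(BJ)/def2-TZVP//B3LYP-D3(BJ)/def2-SVP moves the barrier, counted from the reactant at its lowest located minimum, by 0.7 kcal/mol, which counts as about the same, both in electronic energy in the gas phase. Next on the board, set against B3LYP-D3(BJ)/def2-SVP, M06-2X/6-31G(d)//B3LYP-D3(BJ)/def2-SVP moves the barrier, counted from the reactant at its lowest located minimum, by 0.5 kcal/mol, which counts as about the same, both in electronic energy in the gas phase. Then comes the line where set against B3LYP-D3(BJ)/def2-SVP, PBE0-D3(BJ)/def2-SVP//B3LYP-D3(BJ)/def2-SVP moves the barrier, counted from the reactant at its lowest located minimum, by 0.2 kcal/mol, which counts as about the same, both in electronic energy in the gas phase. The last line of the column is the one where set against B3LYP-D3(BJ)/def2-SVP, ωB97M-V/def2-TZVP//B3LYP-D3(BJ)/def2-SVP lowers the barrier, counted from the reactant at its lowest located minimum, by 2.5 kcal/mol, both in electronic energy in the gas phase.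

With those lines on the board, we turn to the barriers themselves and keep the same order of levels: on the geometries optimised at B3LYP-D3(BJ)/def2-SVP, the saddle point's and those of the minima on both sides, the barrier in electronic energy above the reactant at its lowest located minimum in the gas phase comes to 6.8 kcal/mol at B3LYP-D3(BJ)/def2-SVP, 6.8 kcal/mol at B3LYP/6-31G(d), 6.1 kcal/mol at B3LYP-D3(BJ)/def2-TZVP, 6.3 kcal/mol at M06-2X/6-31G(d), 6.6 kcal/mol at PBE0-D3(BJ)/def2-SVP and 4.3 kcal/mol at ωB97M-V/def2-TZVP.

One column remains, for the far end of the path, the ring itself. What reaction energy does each level assign to the step? The geometry's own level gives a -55.4 kcal/mol reaction energy in electronic energy between the separate, relaxed molecules of the two sides at B3LYP-D3(BJ)/def2-SVP in the gas phase. Beside it we write a -55.0 kcal/mol reaction energy in electronic energy between the separate, relaxed molecules of the two sides at B3LYP/6-31G(d)//B3LYP-D3(BJ)/def2-SVP in the gas phase, and then a -54.0 kcal/mol reaction energy in electronic energy between the separate, relaxed molecules of the two sides at B3LYP-D3(BJ)/def2-TZVP//B3LYP-D3(BJ)/def2-SVP in the gas phase. The next line carries a -63.6 kcal/mol reaction energy in electronic energy between the separate, relaxed molecules of the two sides at M06-2X/6-31G(d)//B3LYP-D3(BJ)/def2-SVP in the gas phase, and the one under it a -61.4 kcal/mol reaction energy in electronic energy between the separate, relaxed molecules of the two sides at PBE0-D3(BJ)/def2-SVP//B3LYP-D3(BJ)/def2-SVP in the gas phase. The last line carries a -63.8 kcal/mol reaction energy in electronic energy between the separate, relaxed molecules of the two sides at ωB97M-V/def2-TZVP//B3LYP-D3(BJ)/def2-SVP in the gas phase.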